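Which bonds change when the formate ester below comes apart into two molecules, and what barrier does the step have? The step as drawn is `C=[C:4]([OH:2])[O:3][CH:6]=O>>C=[C:4]=[O:3].O=[CH:6][OH:2]`. What is called its class here: steps of two public data sets, computed anew, whose bonds form, break and change in order between the same elements and in the same pattern as this one's.

In the reactant, `C=[C:4]([OH:2])[O:3][CH:6]=O`, C4 carries three groups: a double bond to a methylene end, the hydroxyl group of O2, and the ester oxygen O3. Both labelled oxygens are joined to C4 by single bonds, and the reactant is an enol on that side of O3. On the other side of O3 stands C6, a formyl carbon that bears one hydrogen and a doubly bonded oxygen without a label. None of the three molecules drawn has a ring or a formal charge.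

The two oxygens O2 and O3 trade places in their bonding. O2 leaves C4 and goes to C6: C4-O2 breaks, and C6-O2 is the new bond. O3 leaves C6 and stays on C4: C6-O3 breaks, and C4-O3 rises to a double bond. The hydroxyl hydrogen stays on O2, the formyl hydrogen stays on C6, and the methylene carbon and the unlabelled oxygen keep their drawn bonds. At the saddle point the reacting atoms C4, O2, C6 and O3 form a ring of four atoms.

C4 now bears two double bonds, as the central carbon of ketene, `C=C=O`. C6 now bears the hydroxyl group of O2, as the carbon of formic acid, `O=CO`.

Gas phase, electronic energies, barriers from the minimum at the reactant end of the path; the geometries come from B3LYP-D3(BJ)/def2-SVP. Between B3LYP/def2-SVP and B3LYP-D3(BJ)/def2-SVP this step's barrier moves by -0.2 kcal/mol: from 51.9 kcal/mol to 51.7 kcal/mol. For that change the class's median is -0.7 kcal/mol over 112 steps computed alike; eight of ten lie between -1.5 kcal/mol and -0.1 kcal/mol; this step lies inside that span. A next step of this class computed alike: its barrier at B3LYP/def2-SVP plus the class's median, give or take 0.8 kcal/mol, is what to expect at B3LYP-D3(BJ)/def2-SVP: it held in eight of ten or more of these steps. For this step the sum is 51.2 kcal/mol and the barrier at B3LYP-D3(BJ)/def2-SVP 51.7 kcal/mol: 0.5 kcal/mol apart, within the allowance; with nothing added the two barriers lie 0.2 kcal/mol apart; this step is itself among the 112 steps counted.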